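I start with the groups next to the metal, here in the step: `[Rh+2:1]<-1<-2<-3<-4([O:2]C(=[O:5])C)(<-[c]5(C)[c]1(C)[c-]2(C)[c]4([c]35C)C)<-[n:4]1c(-c2nccc[cH:6]2)nccc1Sc1cccc(C)c1>>[Rh+2:1]<-1<-2<-3<-45(<-[n:4]6c(ccnc6-c6nccc[c:6]56)Sc5cc(ccc5)C)(<-[O:2]=C([OH:5])C)<-[c]5([c]4(C)[c]3(C)[c-]1(C)[c]25C)C`. In the starting complex Rh1 bears pentamethylcyclopentadienyl and acetate. N4 of the pyrimidine sits on Rh1 as well. O2 is the acetate oxygen on the metal, and O5 is its carbonyl oxygen. A pyridine ring hangs on the pyrimidine carbon beside N4, and C6 of that ring carries H6. An arylthio group sits on the other carbon beside N4. At the start C6 is within reach of Rh1, a contact that is not drawn. As drawn, the step is a metalation of an aromatic carbon by rhodium, with the proton passed to a bound carboxylate. As drawn, Rh1-C6 and H6-O5 form, and C6-H6 breaks. OrbMol v2 (a neural network potential) provided both geometries and energies. The whole carries one positive charge in all, and the counterion was left out. The start is the form with one carboxylate arm free, and the cost of getting there from the chelate is left out.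

The forecaster had the drawing, the type of step and a note on the start, and no number. It took the metal for a cationic, electron-poor centre and saw the free carbonyl oxygen O5 ready to swing toward H6. With C6 already touching the metal, it judged the start pre-organised, with the cost of bringing the bond to the metal and of freeing the acetate arm largely paid, and it looked for a modest barrier. It read the pyridine ring as electron-poor, which made H6 fairly acidic and pointed to a saddle point like a proton transfer, and it found the closing five-membered ring geometrically easy. It gave the arylthio group some crowding against the ring ligand and little electronic effect. It weighed a strong metal-aryl bond against acetic acid, neutral and held through O2, which clings less well than anionic acetate, and settled on a step slightly downhill. It pictured a fairly central saddle point, with the metal-carbon bond nearly formed and the proton shared between C6 and O5.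

Now the calculation. OrbMol v2 aims to copy ωB97M-V/def2-TZVPD, and a small network taught at that level on similar steps corrected the electronic energies. The new ring holds Rh1, N4, two carbons and C6, five members in all. The zero is the first minimum, in gas-phase electronic energy. I get a barrier of 7.5 kcal/mol. The path began from one initial conformer. The guess for the barrier, 10.0 kcal/mol, proved 2.5 kcal/mol too high. Does the step run downhill overall? The end lies 8.7 kcal/mol below the start. The guess of -3.0 kcal/mol for end minus start came out 5.7 kcal/mol too high. I also note an activation barrier of 16.2 kcal/mol for the way back. Zero-point energy is not part of the electronic energies, while a hydrogen moves in this step.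

What does the top look like? At the top of the barrier Rh1-C6 comes to 2.23 Å; it is 2.64 Å in the starting form and 2.04 Å in the final form. On Rh1-C6 at the saddle the forecaster named 2.17 Å, which is 0.06 Å too short. C6-H6 is 1.09 Å in the starting form and 1.32 Å at the top of the barrier. For C6-H6 in the transition state the forecast stood at 1.34 Å, 0.02 Å too long. Where is the proton headed? H6-O5 is 1.33 Å at the top of the barrier and 0.98 Å in the final form. The angle C6-H6-O5 is 167° at the top of the barrier. What happens to the oxygen on the metal? Rh1-O2 passes from 2.04 Å in the starting form to 2.09 Å at the top of the barrier and to 2.17 Å in the final form. I read the angles at the metal last. At the top of the barrier the angle N4-Rh1-C6 is 76°, in the final form 78°. At the top of the barrier the angle O2-Rh1-C6 comes to 100°.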